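Student: For `CC(C)(C)[C:8]#[N+:3][CH2-:2].C[C:5]#[C:9]Br>>CC(C)(C)[C:8]1=[N:3][CH2:2][C:9](Br)=[C:5]1C`, which bonds are made and broken, and what barrier does the calculation give?

Tutor: C8-C5 and C2-C9 are the two bonds to make, and no bond breaks as drawn. As drawn, from left to right, this step is a 1,3-dipolar cycloaddition of a nitrile ylide to an alkyne. The nitrile ylide `[CH2-:2][N+:3]#[C:8]C(C)(C)C` has a tert-butyl group on C8, a triple bond from C8 to N3, a formal positive charge on N3, and a formal negative charge on C2, its methylene end. The alkyne `C[C:5]#[C:9]Br` has a triple bond between C5 and C9, with a methyl group on C5 and a bromine atom on C9. The product `C[C:5]1=[C:9](Br)[CH2:2][N:3]=[C:8]1C(C)(C)C` holds a new five-membered ring of C8, N3, C2, C9 and C5. C5-C9 is a double bond in that ring, and C8 is doubly bonded to N3. N3 and C2 now bear no formal charge, and C2 is a ring methylene group between N3 and C9. Barriers from the complex of the two partners, in electronic energy, in the gas phase, on geometries optimised at B3LYP-D3(BJ)/def2-SVP. This step's barrier reads 12.7 kcal/mol at B3LYP-D3(BJ)/def2-SVP and 14.0 kcal/mol at ωB97M-V/def2-TZVP, a move by +1.3 kcal/mol. Among the 42 steps of its class computed alike the median move is +1.2 kcal/mol; between +0.4 kcal/mol and +1.8 kcal/mol lie eight of ten: this step lies inside that span. For a next step of this class computed alike: add the class's median to the barrier at B3LYP-D3(BJ)/def2-SVP and allow for 0.8 kcal/mol: in eight of ten or more of these steps the sum lay that near the barrier at ωB97M-V/def2-TZVP. This step itself: 12.7 kcal/mol at B3LYP-D3(BJ)/def2-SVP against 14.0 kcal/mol at ωB97M-V/def2-TZVP, 1.3 kcal/mol apart; with the median added 13.9 kcal/mol, 0.1 kcal/mol apart: within the allowance. The 42 steps counted include this step.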